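On seeing `CC(C)(C)[CH:5]=[N+:9]=[N-:6].C[C:2]#[CH:8]>>CC(C)(C)[C@@H:5]1[N:9]=[N:6][C:2](C)=[CH:8]1`, the forecaster thought of the chain of C5, N9 and N6 closing onto C2 and C8. As drawn, from left to right, this step is a 1,3-dipolar cycloaddition of a diazo compound to an alkyne. Partner A is `CC(C)(C)[CH:5]=[N+:9]=[N-:6]`, which bears C5, N6 and N9, and partner B is `[CH:8]#[C:2]C`, which bears C2 and C8.

What has to change can be read off the drawing. Two bonds form, C5-C8 and N6-C2, and the ring that closes holds five atoms: C5, N9, N6, C2 and C8. The tert-butyl group stays on C5 and the methyl group stays on C2. In the drawn product N9 and N6 share a double bond, and C2 and C8 share another, while C5-N9 has dropped from a double to a single bond.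

Which end of partner A should meet which end of partner B, and how long should the new contacts be? The forecaster reasoned that C5 was the nucleophilic, electron-rich end of partner A. It expected C5 to reach for the terminal carbon C8 and N6 to pair with C2. The forecaster expected C5-C8 to be the shorter of the two forming distances. The tert-butyl group on C5 should push the alkyne away and stretch both distances somewhat.

How hard should the climb be, and where on the path should the saddle point lie? The forecaster reasoned that two pi bonds would give way to two sigma bonds with a strong release of energy. It judged that such a release would point to an early saddle point. The forecaster pictured long forming bonds and little pyramidalization at the reacting atoms. The forecaster assumed that the tert-butyl group would raise the barrier somewhat above that of an unsubstituted diazo compound.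

What does the optimised structure look like? A saddle point joins the two sides, with a single imaginary frequency of 441i cm-1. The path runs in one stage. The transition state structure has C5-C8 measuring 2.26 Å at the transition state. The forecast of 2.25 Å for C5-C8 is 0.01 Å shorter than the calculated value and counts as a hit. Turning to the other new bond, the same structure has N6-C2 measuring 2.36 Å. The forecast of 2.50 Å for N6-C2 is 0.14 Å longer than the calculated value and counts as a hit. The closed ring has C5-C8 measuring 1.49 Å at the product end of the path and N6-C2 measuring 1.44 Å.

What does the climb cost? Here the level is ωB97M-V/def2-TZVP//B3LYP-D3(BJ)/def2-SVP in the gas phase, energies are told in electronic energy and a barrier is measured from the separated molecules, save where something else is named. Distorting the two partners and then letting them interact gives one account of the cost: the 15.8 kcal/mol of electronic energy to distort partner A, the 8.6 kcal/mol of electronic energy to distort partner B and the electronic interaction energy of -13.0 kcal/mol between them add up to the barrier of 11.4 kcal/mol in electronic energy above the separated molecules at B3LYP-D3(BJ)/def2-SVP in the gas phase. The electronic distortion energy of partner A at B3LYP-D3(BJ)/def2-SVP in the gas phase, 15.8 kcal/mol, is larger than that of partner B, 8.6 kcal/mol. The main figure for the climb is a 14.9 kcal/mol barrier above the separated molecules, in electronic energy at ωB97M-V/def2-TZVP//B3LYP-D3(BJ)/def2-SVP in the gas phase. The blind forecast of 14.5 kcal/mol for the barrier in electronic energy above the separated molecules at ωB97M-V/def2-TZVP//B3LYP-D3(BJ)/def2-SVP in the gas phase lies 0.4 kcal/mol under the calculated value and counts as a hit. Over the whole step the calculation gives a reaction energy that comes to -59.2 kcal/mol between the separate, relaxed molecules of the two sides, in electronic energy at ωB97M-V/def2-TZVP//B3LYP-D3(BJ)/def2-SVP in the gas phase.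

Which pair of frontier orbitals lies closer across the two partners? Partner A brings the HOMO of partner A at -5.7 eV at B3LYP-D3(BJ)/def2-SVP and the LUMO of partner A at -1.2 eV at B3LYP-D3(BJ)/def2-SVP. Partner B brings the HOMO of partner B at -7.3 eV at B3LYP-D3(BJ)/def2-SVP and the LUMO of partner B at 1.3 eV at B3LYP-D3(BJ)/def2-SVP. The gap from the HOMO of partner B to the LUMO of partner A at B3LYP-D3(BJ)/def2-SVP, 6.1 eV, is smaller than the gap from the HOMO of partner A to the LUMO of partner B at B3LYP-D3(BJ)/def2-SVP, 7.0 eV.

Does charge pass between the partners on the way up? By bond order is meant the Wiberg bond order in the IAO basis, by charge the IAO charge, at B3LYP-D3(BJ)/def2-SVP. Partner A has given up 0.09 e of charge at the transition state, and partner B has taken up 0.09 e of charge at the transition state.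

How far have the bonds come? The new contacts show C5-C8 with a bond order of 0.30 at the transition state and N6-C2 with a bond order of 0.23. Inside the partners the calculation has C5-N9 with a bond order of 1.31, C8-C2 with a bond order of 2.57 and N9-N6 with a bond order of 2.27. C5-C8 has covered 30% of the way to its product bond order, and N6-C2 has covered 21% of the way to its product bond order. The two forming bonds have made 25% of their change in bond order on average. The same structure has a synchronicity of 0.84 at the transition state. The blind forecast that the transition state would be early holds: the saddle point is early.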